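The bonds at stake in `C[C:5]1=[C:6](c2cccc([N+](=O)[O-])c2)[CH2:4]C[CH2:8]1>>C[C:5]1=[CH:8]C[CH:4]=[C:6]1c1cccc([N+](=O)[O-])c1.[H][H]` are H4-H8, which forms, and H4-C4 and C8-H8, which break. C4 and C8 are the two ring carbons joined to the same methylene carbon, and each gives up one hydrogen. Those two hydrogens leave as one molecule. C6 bears the nitrophenyl group and C5 bears the methyl group. In the drawn product, C4-C6 rises to a double bond, C5-C8 rises to a double bond, and C6-C5 drops to a single bond.

As drawn, from left to right, this step is a loss of dihydrogen from a five-membered ring (a 1,4-elimination across the ring).

Which structures carry the energies? The saddle point and the minima on both sides were optimised at B3LYP-D3(BJ)/def2-SVP, the geometry's own level. Each other level is a single point on those same structures. Two questions are open. How high is the barrier at each level, and how far does each value lie from the one at the geometry's own level?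

What does the geometry's own level give? Unless something else is named, an energy here is an electronic energy at B3LYP-D3(BJ)/def2-SVP in the gas phase and a barrier is counted from the reactant at its lowest located minimum. On that footing, the step has a barrier that comes to 61.1 kcal/mol in electronic energy above the reactant at its lowest located minimum at B3LYP-D3(BJ)/def2-SVP in the gas phase.

What do the other levels give on these structures? The next level assigns the step a barrier that comes to 61.3 kcal/mol in electronic energy above the reactant at its lowest located minimum at PBE0-D3(BJ)/def2-TZVP//B3LYP-D3(BJ)/def2-SVP in the gas phase. The calculation then gives it a barrier that comes to 64.7 kcal/mol in electronic energy above the reactant at its lowest located minimum at ωB97M-V/def2-TZVP//B3LYP-D3(BJ)/def2-SVP in the gas phase. The series closes with a barrier that comes to 66.6 kcal/mol in electronic energy above the reactant at its lowest located minimum at ωB97X-D/def2-TZVP//B3LYP-D3(BJ)/def2-SVP in the gas phase.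

How far apart do the two sides of the step lie? The geometry's own level gives a reaction energy of 33.6 kcal/mol in electronic energy between the separate, relaxed molecules of the two sides at B3LYP-D3(BJ)/def2-SVP in the gas phase. The next entry is a reaction energy of 35.5 kcal/mol in electronic energy between the separate, relaxed molecules of the two sides at PBE0-D3(BJ)/def2-TZVP//B3LYP-D3(BJ)/def2-SVP in the gas phase. After it comes a reaction energy of 33.4 kcal/mol in electronic energy between the separate, relaxed molecules of the two sides at ωB97M-V/def2-TZVP//B3LYP-D3(BJ)/def2-SVP in the gas phase. The series closes with a reaction energy of 34.8 kcal/mol in electronic energy between the separate, relaxed molecules of the two sides at ωB97X-D/def2-TZVP//B3LYP-D3(BJ)/def2-SVP in the gas phase.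

Now each barrier against the geometry's own level, in the same order. Set against B3LYP-D3(BJ)/def2-SVP, PBE0-D3(BJ)/def2-TZVP//B3LYP-D3(BJ)/def2-SVP moves the barrier, counted from the reactant at its lowest located minimum, by 0.2 kcal/mol: the two values count as about the same; both barriers are in electronic energy in the gas phase. For the next level, set against B3LYP-D3(BJ)/def2-SVP, ωB97M-V/def2-TZVP//B3LYP-D3(BJ)/def2-SVP raises the barrier, counted from the reactant at its lowest located minimum, by 3.6 kcal/mol; both barriers are in electronic energy in the gas phase. For the final one, set against B3LYP-D3(BJ)/def2-SVP, ωB97X-D/def2-TZVP//B3LYP-D3(BJ)/def2-SVP raises the barrier, counted from the reactant at its lowest located minimum, by 5.5 kcal/mol; both barriers are in electronic energy in the gas phase.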